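The bonds to be made in `CC[CH:2]=[N+:1]=[N-:3].C[C:8]#[CH:7]>>CC[C@H:2]1[N:1]=[N:3][C:8](C)=[CH:7]1` are C2-C7 and N3-C8. C2 carries the ethyl group and one hydrogen. N1 stands between C2 and N3, with a formal positive charge on N1 and a formal negative charge on N3. In the other molecule, C7 is the terminal carbon of the triple bond and carries a hydrogen, while C8 carries the methyl group. The new bonds join the two ends of the chain C2, N1, N3 to the two carbons of the triple bond, so a five-membered ring closes from C2, N1, N3, C8 and C7. Nothing has to break outright: C2-N1 drops to a single bond, and C7-C8 drops to a double bond. As drawn, the product ring holds double bonds between N1 and N3 and between C7 and C8.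

The step drawn here, read from left to right, is a 1,3-dipolar cycloaddition of a diazo compound to an alkyne.

At the saddle point the reacting atoms form a ring of five atoms. That saddle point and the minima on both sides were optimised at B3LYP-D3(BJ)/def2-SVP in the gas phase, and each other level here is a single-point calculation on those structures. How high does the saddle point stand above the two molecules? And how far does that number differ from level to level? The setting, unless another is named: electronic energy, B3LYP-D3(BJ)/def2-SVP, the gas phase, with a barrier measured from the separated molecules.

The first change of level replaces the basis set and keeps the functional; the second replaces the functional and keeps the basis set. Going from B3LYP-D3(BJ)/def2-SVP to B3LYP-D3(BJ)/6-31G(d)//B3LYP-D3(BJ)/def2-SVP, in electronic energy in the gas phase, lowers the barrier, counted from the separated molecules, by 1.5 kcal/mol. In the second change, going from B3LYP-D3(BJ)/def2-SVP to ωB97X-D/def2-SVP//B3LYP-D3(BJ)/def2-SVP, in electronic energy in the gas phase, raises the barrier, counted from the separated molecules, by 3.0 kcal/mol.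

How high, then, are the barriers themselves? In the calculation, one set of structures, the saddle point and the minima on both sides as optimised at B3LYP-D3(BJ)/def2-SVP, gives a barrier in electronic energy above the separated molecules in the gas phase of 11.9 kcal/mol at B3LYP-D3(BJ)/def2-SVP, 10.4 kcal/mol at B3LYP-D3(BJ)/6-31G(d) and 14.9 kcal/mol at ωB97X-D/def2-SVP.

Beyond the saddle point stands the product `CC[C@@H]1C=C(C)N=N1`, and the same question can be put to the two ends of the step: what energy separates them? The level of the optimisation gives a -56.3 kcal/mol reaction energy in electronic energy between the separate, relaxed molecules of the two sides at B3LYP-D3(BJ)/def2-SVP in the gas phase. Next, with the basis set replaced, comes a -60.2 kcal/mol reaction energy in electronic energy between the separate, relaxed molecules of the two sides at B3LYP-D3(BJ)/6-31G(d)//B3LYP-D3(BJ)/def2-SVP in the gas phase. With the functional replaced, the calculation gives a -62.2 kcal/mol reaction energy in electronic energy between the separate, relaxed molecules of the two sides at ωB97X-D/def2-SVP//B3LYP-D3(BJ)/def2-SVP in the gas phase.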